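At the sight of two small alkenes the forecaster thought of a thermal ene reaction. Drawn out with labels, the step is `C[C:9](=[CH2:3])[CH3:4].C[C:5](N)=[CH2:7]>>C[C:5](N)([CH3:7])[CH2:3][C:9](C)=[CH2:4]`. Partner A is `[CH2:3]=[C:9](C)[CH3:4]`, which bears C3, C4, H4 and C9, and partner B is `[CH2:7]=[C:5](C)N`, which bears C5 and C7. In partner A, C9 carries the double bond to C3 and two methyl groups, and one of these methyl groups is C4, the source of H4. In partner B, C5 carries the amino group, a methyl group and the double bond to C7. C5-C3 and C7-H4 form, and C4-H4 breaks. C4-C9 rises to a double bond, C9-C3 drops to a single bond, and so does C5-C7. The reacting atoms form a ring of six atoms.

The forecaster reasoned that the amino group on C5 would make partner B electron-rich, the wrong polarity for a fast ene reaction. It reasoned that forming C5-C3 would build a quaternary carbon, and that this bond would be hard to make. It expected the methyl groups of partner A to loosen the allylic carbon-hydrogen bond, though too weakly to make up for that. The forecaster expected a barrier above that of an activated ene reaction.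

The geometry came next. The forecaster reasoned that the amino group would make C7 the nucleophilic end, so C7 should reach for H4 with some eagerness. C5-C3 should trail that move. H4 should stand close to midway between C4 and C7, and C5-C3 should still be long. It guessed a length for C7-H4 and one for C4-H4 on those lines. The forecaster concluded that the transition state should be central.

Now to the calculation. As for how the atoms move, the path runs in one stage. The next question for anyone planning this reaction is the height of the climb. Barriers are counted from the separated molecules; unless something else is named they are given in electronic energy, in the gas phase, at ωB97M-V/def2-TZVP//B3LYP-D3(BJ)/def2-SVP. Reshaping the partners and letting them meet splits the climb into parts: the 43.4 kcal/mol of electronic energy to distort partner A, the 14.8 kcal/mol of electronic energy to distort partner B and the electronic interaction energy of -26.4 kcal/mol between them add up to the barrier of 31.8 kcal/mol in electronic energy above the separated molecules at B3LYP-D3(BJ)/def2-SVP in the gas phase. The headline figure from the calculation is a 41.3 kcal/mol barrier in electronic energy above the separated molecules at ωB97M-V/def2-TZVP//B3LYP-D3(BJ)/def2-SVP in the gas phase. The blind forecast of 37.0 kcal/mol for the barrier in electronic energy above the separated molecules at ωB97M-V/def2-TZVP//B3LYP-D3(BJ)/def2-SVP in the gas phase lies 4.3 kcal/mol under the calculated value.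

Then the geometry around the moving hydrogen. Along the path, C7-H4 shows a C7-H4 distance of 1.10 Å at the product end of the path and a C7-H4 distance of 1.32 Å at the transition state. The forecast of 1.34 Å for C7-H4 is 0.02 Å longer than the calculated value and counts as a hit. On the other side of H4, C4-H4 shows a C4-H4 distance of 1.10 Å at the reactant end of the path and a C4-H4 distance of 1.49 Å at the transition state. The forecast of 1.38 Å for C4-H4 is 0.11 Å shorter than the calculated value. Between the two carbons that join, C5-C3 has a C5-C3 distance of 2.47 Å, against a C5-C3 distance of 1.57 Å at the product end of the path.

The motion that carries the atoms across is a vibration, with a single imaginary frequency of 1135i cm-1. Within it, C7-H4 makes up 49% of the stretching of the three forming and breaking bonds in the imaginary mode, and C4-H4 makes up 50% of the stretching of the three forming and breaking bonds in the imaginary mode. For the carbon-carbon bond, C5-C3 makes up 1% of the stretching of the three forming and breaking bonds in the imaginary mode.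

Next come the bonds themselves, and here charges are IAO charges and bond orders are Wiberg bond orders in the IAO basis, at B3LYP-D3(BJ)/def2-SVP. The three bonds that form or break show a C7-H4 bond order of 0.54 at the transition state, a C5-C3 bond order of 0.27 and a C4-H4 bond order of 0.38. The three bonds of the carbon framework that shift show a C4-C9 bond order of 1.32, a C9-C3 bond order of 1.56 and a C5-C7 bond order of 1.31. For the hydrogen transfer, C7-H4 has covered 56% of the way to its product bond order, and C4-H4 has covered 60% of the way to its product bond order. For the new carbon-carbon link, C5-C3 has covered 28% of the way to its product bond order. Set side by side, at the transition state, C5-C3 is less advanced than C7-H4, and C4-H4 and C7-H4 are about equally far along at the transition state. The three forming and breaking bonds have made 48% of their change in bond order on average at the transition state. The blind forecast that the transition state would be central holds: the transition state is central.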